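The reaction of the methoxymethyl member is drawn as `COCc1cn[c:2]([O:9]/[CH:3]=[N:4]/C)nc1>>COCc1cn[c:2]([N:4](C)[CH:3]=[O:9])nc1`. The ring has six atoms, two of them nitrogen. C2 stands between those two nitrogens and carries O9. O9 is joined to C3, and C3 is double bonded to N4, which bears a methyl group. At the end of the step, N4 sits on C2 and keeps its methyl group, and C3 is a formyl carbon on N4.

C2-N4 forms and C2-O9 breaks. In the same step, C3-N4 drops to a single bond and O9-C3 rises to a double bond.

The second member, `C/[N:4]=[CH:3]/[O:9][c:2]1ncc(C)cn1`, differs in one group: a methyl group stands where the other member has its methoxymethyl group. That group sits on the ring carbon across from C2. This carbon gains and loses no bond, and it is no neighbour of an atom that does. Does a change at that position reach the barrier? Does it reach the reacting bonds at the transition state, or the energy of the step as a whole?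

The barrier comes next. Unless something else is named, an energy here is an electronic energy at ωB97M-V/def2-TZVP on geometries from B3LYP-D3(BJ)/def2-SVP in the gas phase and a barrier is counted from the reactant at its lowest located minimum. Going through the pair in order, from the methoxymethyl member to the methyl member the barrier in electronic energy above the reactant at its lowest located minimum at ωB97M-V/def2-TZVP//B3LYP-D3(BJ)/def2-SVP in the gas phase goes up by 1.5 kcal/mol, from 35.3 kcal/mol to 36.8 kcal/mol.

What do the two transition states look like? The bonds to inspect are the two at C2, C2-N4 and then C2-O9. Bond orders are Wiberg bond orders in the IAO basis, at B3LYP-D3(BJ)/def2-SVP. How long is each of these bonds in each member, how far have they come, and how evenly do they change? The two members are about the same in the C2-N4 distance, the C2-O9 distance, the mean share of their change in bond order that the two forming and breaking bonds have made and the synchronicity, all at the transition state.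

Where does the saddle point stand on the path? The transition state is central in both members.

The step ends at `COCc1cnc(N(C)C=O)nc1` in one member and at `Cc1cnc(N(C)C=O)nc1` in the other. How much energy separates each product from its reactant? The reaction energy in electronic energy between the reactant and the product, each at its lowest located minimum at ωB97M-V/def2-TZVP//B3LYP-D3(BJ)/def2-SVP in the gas phase for the methoxymethyl member, -23.9 kcal/mol, and that for the methyl member, -23.7 kcal/mol, are about the same.

The method that supplied the geometries has barriers of its own for this pair. The barrier in electronic energy above the reactant at its lowest located minimum at B3LYP-D3(BJ)/def2-SVP in the gas phase for the methyl member, 35.3 kcal/mol, is higher than that for the methoxymethyl member, 34.2 kcal/mol.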